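Two bonds have to be made and two broken in `[BH3-:9][NH3+:6].C/[N:3]=[CH:2]/c1cc(F)cc(F)c1>>[BH2:9][NH2:6].C[NH:3][CH2:2]c1cc(F)cc(F)c1`: H6-N3 and H9-C2 form, H6-N6 and B9-H9 break. On the left stand two molecules. The reagent is ammonia borane, `[BH3-:9][NH3+:6]`, with N6 joined to B9; as drawn, N6 carries a formal plus charge and B9 a formal minus charge. Each of those two atoms bears three hydrogens, and the two that take part here are H6 on N6 and H9 on B9. The substrate is the imine `C/[N:3]=[CH:2]/c1cc(F)cc(F)c1`: N3 carries a methyl group, and C2 carries one hydrogen and a phenyl ring with two fluorines, both meta to the ring carbon joined to C2. C2-N3 is the double bond of the imine.

Which hydrogen goes where? H6 comes off nitrogen and ends on nitrogen: it leaves N6 and is bonded to N3 in the product. H9 comes off boron and ends on carbon: it leaves B9 and is bonded to C2 in the product. With both hydrogens placed on the imine, C2-N3 drops to a single bond, and the product `C[NH:3][CH2:2]c1cc(F)cc(F)c1` is a secondary amine: N3 bears the methyl group, the former H6 and C2, and C2 bears the former H9, its original hydrogen and the ring. The reagent gives up one hydrogen from each end and comes out as `[BH2:9][NH2:6]`, an aminoborane in which B9 and N6 each keep two hydrogens and the formal charges are gone. B9 and N6 stay bonded to each other. No catalyst appears in the drawing: two molecules go in, two come out. All four bonds to hydrogen named above change in the same step, across one saddle point. How high is that saddle point above the complex of the two molecules?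

No structure was relaxed in a solvent: each number there rests on single points at the gas-phase geometries and is set against the gas phase; energies are electronic, at B3LYP-D3(BJ)/def2-SVP, the barrier counted from the complex of the two partners; 0.5 kcal/mol or less counts as about the same. The calculation gives a barrier of 18.7 kcal/mol in the gas phase for this step. Acetonitrile raises the barrier by 5.0 kcal/mol in the conductor-like model and raises it by 5.7 kcal/mol in SMD. Toluene raises the barrier by 2.8 kcal/mol in the conductor-like model and raises it by 3.1 kcal/mol in SMD. Acetonitrile leaves the barrier 2.2 kcal/mol above where toluene leaves it, both in the conductor-like model. The charges are IAO charges. The named atoms as drawn are H6, H9, C2, N3, N6 and B9: H6-N3 and H9-C2 form, H6-N6 and B9-H9 break, and C2-N3 drops to a single bond. At the transition state the named atoms bear about as much charge, signs aside, as at the reactant end of the path. In every 100 steps computed alike whose named atoms bear about as much charge, signs aside, at the transition state, acetonitrile in the conductor-like model lowers the barrier in 47, raises it in 18 and leaves it about the same in 35: this step belongs to the 18 with the higher barrier; in SMD acetonitrile raises this step's barrier.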